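`[C-:3]#[O+:6].[H]/N=[C:8](\C(N)N)[NH2:1]`

What changes at the reacting atoms when carbon monoxide meets this amidine, and how high is the barrier of the step? As drawn, C8 carries three groups: the amino nitrogen N1 with its two hydrogens, an imine nitrogen with one hydrogen, and a carbon bearing two further amino groups and one hydrogen; C3 carries only O6, through a triple bond, with a formal negative charge on C3 and a formal positive charge on O6: `[C-:3]#[O+:6].[H]/N=[C:8](\C(N)N)[NH2:1]>>[H]/N=[C:8](\C(N)N)[C:3](=[O:6])[NH2:1]`. The steps classed with this one are steps that start from two molecules, taken from a public data set and computed anew; they share one pattern of bonds with it: a carbon-carbon bond forms, a carbon-nitrogen bond forms, a carbon-nitrogen bond breaks and a carbon-oxygen triple bond becomes a double bond. The sorting looks at the changing bonds and at which of them share an atom, at nothing beyond in the molecules; the members hold up to 10 non-hydrogen atoms.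

Carbon monoxide supplies C3 and O6, and the amidine supplies C8 and N1. In this step C8-N1 breaks, while C3-C8 forms and C3-N1 forms in the same step, and C3-O6 becomes a double bond. C3 is the atom shared by both new bonds, and C8 and N1 are the two ends of the bond that is lost. At the saddle point C3, C8 and N1 form a three-membered ring, and O6 lies outside it. New in the product is a primary amide group on C8: C3 bears O6 as a carbonyl oxygen and N1 as an amino group, and C8 now bears C3 where N1 stood.

In this class two molecules meet at the saddle point; its barriers here are measured from the separated molecules, at B3LYP-D3(BJ)/def2-SVP, on that level's own geometries and harmonic frequencies, each gas ideal at 1 atm, 298.15 K. Zero-point energy, thermal enthalpy and entropy all change on the way up; the first two changes, and minus the temperature times the third, make the electronic barrier a free energy of activation. This step's barrier goes from 70.2 kcal/mol in electronic energy to 80.0 kcal/mol in free energy: by +9.8 kcal/mol. Two molecules become one unit at the saddle point, so free motion turns into vibration: the entropy term alone comes to +11.1 kcal/mol. Four in five of 66 counted steps of the class show a correction from +9.5 kcal/mol to +11.4 kcal/mol, median +10.5 kcal/mol; this step's correction lies inside that range. To estimate a further step of this class, add 10.5 kcal/mol to its electronic barrier and expect to be within 1.0 kcal/mol, as for at least four in five counted steps. Tried on this step: 70.2 kcal/mol and 10.5 kcal/mol add up to 80.7 kcal/mol; the calculation gives 80.0 kcal/mol: 0.7 kcal/mol off, inside the margin. On the same geometries the more reliable ωB97M-V/def2-TZVP gives this step an electronic barrier of 77.5 kcal/mol.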